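`CC(C)(C)[N:8]([C:3](C)=[O:1])[SiH3:9]>>CC(C)(C)/[N:8]=[C:3](\C)[O:1][SiH3:9]`

`C[C:3](=[O:1])[N:8](c1cccc(F)c1)[SiH3:9]>>C/[C:3]([O:1][SiH3:9])=[N:8]\c1cccc(F)c1`

The two reactions drawn here belong to one class: read from left to right, each is a 1,3-shift of a silyl group from nitrogen to oxygen.

Same in both reactions: the acetyl core and the silyl group. C3 carries a methyl group and is double-bonded to O1; C3 is also bonded to N8, and N8 holds the silyl group through Si9. So each reactant is an amide with silicon on its nitrogen. For both members alike, Si9-O1 forms and Si9-N8 breaks. In the same step, N8-C3 rises to a double bond and C3-O1 drops to a single bond.

The one thing changed is the group on N8. In the tert-butyl member, N8 is bonded to the quaternary carbon of a tert-butyl group. In the 3-fluorophenyl member, N8 is bonded directly to a benzene ring, and the fluorine stands meta to that ring position. So the varied group sits directly on a reacting atom, and the bond joining it to N8 stays intact from reactant to product. The fluorine is further off, out on the ring.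

The tert-butyl member gives a silyl imidate with tert-butyl on N8, the 3-fluorophenyl member one with 3-fluorophenyl on N8. In both products O1 carries the silyl group, and C3 keeps its methyl group.

Each structure is the one optimised in the gas phase, and the solvent model is laid on it by a single point; the barriers are told in electronic energy, all of them at B3LYP-D3(BJ)/def2-SVP; two barriers that lie 1.0 kcal/mol or less apart count as too close to call; the two barriers have one kind of zero: the reactant at its lowest located minimum.

In the gas phase one finds a barrier of 7.6 kcal/mol for the tert-butyl member and of 12.2 kcal/mol for the 3-fluorophenyl member: the two lie 4.6 kcal/mol apart, and the tert-butyl member has the lower barrier.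

In a conductor-like polarizable continuum model of toluene the barrier is 7.7 kcal/mol for the tert-butyl member and 12.3 kcal/mol for the 3-fluorophenyl member: the tert-butyl member has the lower one, by 4.6 kcal/mol.

Set against the gas phase, the conductor-like model of toluene moves the tert-butyl member's barrier by +0.1 kcal/mol and the 3-fluorophenyl member's by +0.1 kcal/mol: taken as the 3-fluorophenyl member's barrier less the tert-butyl member's, the gap is +4.6 kcal/mol before the change and after, no move to the tenth.

For the 244 pairs counted in this class, which 171 reactions make up, by size, the median move is 0.4 kcal/mol for a barrier and 0.1 kcal/mol for a gap, and eight gaps of ten move by 0.3 kcal/mol or less; where the gap is called in the gas phase, in 162 pairs, the order holds in the conductor-like model of toluene in 155, turns in none and is too close to call in 7; this pair is one of those counted.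

When a further pair of the class is taken up, what the gap is in the gas phase serves as the estimate in the conductor-like model of toluene, and 0.3 kcal/mol is what eight of ten keep within; a single barrier is another matter: its median move, 0.4 kcal/mol, is at least twice the gap's, 0.1 kcal/mol; these numbers are on the change of medium alone, not on how true the continuum model is.

This pair's own move of the gap, 0.0 kcal/mol, lies within the 0.3 kcal/mol of eight in ten; the tert-butyl member has the lower barrier in the gas phase and in the conductor-like model of toluene alike: the order holds.

How often such an estimate holds was counted on some computed cases of the class; for further cases it may hold less often.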